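Look at what sits around the reacting atoms in `C1CC([C:9]([CH:5]=[C:2]=[O:8])=[O:7])C1.CO[C:10]#[CH:1]>>CO[c:10]1[o:7][c:9](C2CCC2)[cH:5][c:2](=[O:8])[cH:1]1`. C2 is the central ketene carbon and carries O8. Its neighbour C5 bears one hydrogen and joins C2 to C9. C9 holds the carbonyl oxygen O7 and a cyclobutyl ring. On the alkyne, C10 bears a methoxy group and C1 bears one hydrogen. As drawn, from left to right, this step is a [4+2] cycloaddition of an alpha-oxoketene with an alkyne to a 4H-pyran-4-one. Which atoms have to meet? C2-C1 forms and O7-C10 forms, and the two new bonds close one ring.

What would you predict from these structures alone? The forecaster reasoned that C2 should be the electrophilic site. It reasoned that the methoxy group on C10 should push density onto C1. The forecaster thought the ketene reactive and the alkyne a good partner, and it expected a low barrier for that pairing. The forecaster argued that the cumulene and the triple bond were both high-energy pi systems. It reasoned that they would be traded for a closed, conjugated ring with a new carbon-oxygen bond and a new carbon-carbon bond. It expected a strongly negative reaction energy.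

So how high is the climb? You need a convention first: energies are given in electronic energy at ωB97M-V/def2-TZVP//B3LYP-D3(BJ)/def2-SVP in the gas phase, unless something else is named, and a barrier is counted from the separated molecules. On this footing the calculation finds a barrier in electronic energy above the separated molecules at ωB97M-V/def2-TZVP//B3LYP-D3(BJ)/def2-SVP in the gas phase that comes to 10.0 kcal/mol. The blind forecast of 15.0 kcal/mol for the barrier in electronic energy above the separated molecules at ωB97M-V/def2-TZVP//B3LYP-D3(BJ)/def2-SVP in the gas phase was 5.0 kcal/mol too high.

Now let the nuclei vibrate. Include the zero-point term and you have a barrier in electronic energy with zero-point energy above the separated molecules at ωB97M-V/def2-TZVP//B3LYP-D3(BJ)/def2-SVP in the gas phase that comes to 11.0 kcal/mol. Next on the ladder stands a barrier in enthalpy above the separated molecules at ωB97M-V/def2-TZVP//B3LYP-D3(BJ)/def2-SVP in the gas phase that comes to 10.7 kcal/mol. The next quantity is the one that enters a rate constant: what it costs, at a given temperature, to bring a mole of reactants to the saddle point. With harmonic vibrations you get a barrier in free energy (harmonic, 1 atm) above the separated molecules at ωB97M-V/def2-TZVP//B3LYP-D3(BJ)/def2-SVP in the gas phase that comes to 22.7 kcal/mol. Treat the low modes after Grimme and you arrive at a barrier in free energy (low modes after Grimme, 1 atm) above the separated molecules at ωB97M-V/def2-TZVP//B3LYP-D3(BJ)/def2-SVP in the gas phase that comes to 23.7 kcal/mol. Change the standard state and you read a barrier in free energy (harmonic, 1 M) above the separated molecules at ωB97M-V/def2-TZVP//B3LYP-D3(BJ)/def2-SVP in the gas phase that comes to 20.8 kcal/mol. The same change with Grimme's treatment leaves you a barrier in free energy (low modes after Grimme, 1 M) above the separated molecules at ωB97M-V/def2-TZVP//B3LYP-D3(BJ)/def2-SVP in the gas phase that comes to 21.8 kcal/mol.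

Where does the step lead? The step ends with a reaction energy of -64.6 kcal/mol in electronic energy between the minima at the two ends of the path at ωB97M-V/def2-TZVP//B3LYP-D3(BJ)/def2-SVP in the gas phase. The calculation also has a reaction energy of -67.4 kcal/mol in electronic energy between the minima at the two ends of the path at B3LYP-D3(BJ)/def2-SVP in the gas phase. You also get a reaction energy of -72.0 kcal/mol in electronic energy between the separate, relaxed molecules of the two sides at ωB97M-V/def2-TZVP//B3LYP-D3(BJ)/def2-SVP in the gas phase. The blind forecast of -66.0 kcal/mol for the reaction energy in electronic energy between the separate, relaxed molecules of the two sides at ωB97M-V/def2-TZVP//B3LYP-D3(BJ)/def2-SVP in the gas phase was 6.0 kcal/mol too high.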